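The bonds to be made and broken can be read from the reaction as drawn, `[CH:2]#[N+:5][NH-:1].CCS(=O)(=O)[C:3]#[N:6]>>CCS(=O)(=O)[c:3]1[nH:1][n:5][cH:2][n:6]1`: C2-N6 forms, N1-C3 forms, and no bond breaks outright, while C2-N5 and N6-C3, each drawn as a triple bond on the left, stand as bonds of a ring on the right. Two molecules stand on the left. One is a chain of three heavy atoms, C2, N5 and N1, with a formal positive charge on N5 and a formal negative charge on N1. In the other, C3 and N6 make up the cyano group, and C3 is attached to the sulfur of an ethylsulfonyl group. One molecule stands on the right, a triazole: a five-membered ring of three nitrogens and two carbons, with the ethylsulfonyl group as its one substituent other than hydrogen. The step drawn here, read from left to right, is a 1,3-dipolar cycloaddition of a nitrile imine to a nitrile.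

Now the reacting atoms, taken in turn. C2 is the carbon end of the chain, and it carries one hydrogen and no other substituent. N1, at the other end of the chain, also carries one hydrogen. N5, the central atom, bears no group of its own and gains no new neighbour in this step. On the second molecule, C3 carries the ethylsulfonyl group through a carbon-sulfur bond, and that sulfur bears two oxygens and an ethyl group. N6 carries nothing beyond its link to C3. The two new bonds join the ends of the chain to the two atoms of the cyano group: C2 to N6 and N1 to C3. The carbon with the ethylsulfonyl group therefore ends up bonded to N1, and the bare nitrogen N6 ends up bonded to the carbon that has the hydrogen. Going round the ring of the product from C3, the atoms run N1, N5, C2, N6 and back to C3. N1 and C2 keep their hydrogens, C3 keeps its ethylsulfonyl group, and no atom leaves either molecule.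

A bond's progress is the share made of its change in Wiberg bond order from end to end of the path; the energies, electronic, in the gas phase, at B3LYP-D3(BJ)/def2-SVP, count from the complex of the two partners. 5.0 kcal/mol is the barrier, -85.1 kcal/mol the reaction energy. The saddle point has C2-N6 at 2.43 Å (bond order 0.19) and N1-C3 at 2.06 Å (bond order 0.31). The 47 steps of its class, computed alike, have a median of 17% for how far the two forming bonds have come at the saddle point, and eight of ten lie between 15% and 18%; here it is 17% on the mean: this step lies at that median. Up to a reaction energy of -78.0 kcal/mol, their median, these steps make up the more downhill half, with saddle points at a median of 17%; the other half at 17%: within a point of each other: in this class the two halves do not part; this step is of the more downhill half. Three classes computed alike, in the order of their median reaction energies, each with that median and with the median of how far the bonds have come at its saddle points: this step's own class, 47 steps: -78.0 kcal/mol, 17%; 131 steps of the kind a transfer of two hydrogens from formic acid to a carbonyl group, drawn as one step: -17.1 kcal/mol, 42%; 160 steps of the kind a loss of dihydrogen from a five-membered ring (a 1,4-elimination across the ring): +9.0 kcal/mol, 46%. In this step's class the bonds have come within 2 points of the class's median in eight of ten or more of the steps: so much to allow for on a next step of the class.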